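`C[C:3](=[CH2:6])[C:1](C)=[N+:9]=[N-:8]`

Which bonds have to be made and broken between C6, N8 and their neighbours in `C[C:3](=[CH2:6])[C:1](C)=[N+:9]=[N-:8]>>C[C:3]1=[C:1](C)[N:9]=[N:8][CH2:6]1`? The step drawn here, read from left to right, is a 1,5-electrocyclisation of a vinyldiazo compound to a 3H-pyrazole. You make one new bond, C6-N8, and you break none outright. What do you have on the left? An open chain: C6 is a methylene end, double-bonded to C3; C3 carries a methyl group and is joined to C1; C1 carries a methyl group and the diazo group, with the formal plus charge on N9 and the formal minus charge on N8. And on the right? A neutral five-membered ring. Its atoms run C3, C1, N9, N8, C6. C3-C1 rises to a double bond. C6-C3 drops to a single bond, and so does C1-N9. Where are the two formal charges on the product side? Both are gone.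

All energies are electronic energies in the gas phase; both levels are run on one set of geometries, from B3LYP-D3(BJ)/def2-SVP; reaction energies are differences between the reactant and the product, each at its lowest located minimum. At M06-2X/def2-TZVP this step's reaction energy is -12.2 kcal/mol; at ωB97M-V/def2-TZVP it is -16.3 kcal/mol, a shift of -4.1 kcal/mol. Among the 97 steps counted for this class, the same change of level shifts the reaction energy by -3.8 kcal/mol in the median, by -4.5 kcal/mol to -3.5 kcal/mol in eight of ten; this step, one of those counted, lies inside that span. On a further step of the class, take 3.8 kcal/mol off the value at M06-2X/def2-TZVP, and the result estimates its reaction energy at ωB97M-V/def2-TZVP; the margin is 0.7 kcal/mol (how far the span above reaches from its median); that margin is on the change of level alone. For this step the rule yields -12.2 kcal/mol less 3.8 kcal/mol, that is -16.0 kcal/mol, where ωB97M-V/def2-TZVP gives -16.3 kcal/mol; the difference, 0.3 kcal/mol, is inside the margin.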